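In `[CH:8]#[N+:2][CH2-:3].C[C:4](C)=[CH:9]C=O>>C[C:4]1(C)[CH2:3][N:2]=[CH:8][C@H:9]1C=O`, C4 carries two methyl groups, C9 carries one hydrogen and an aldehyde group, C8 carries one hydrogen, and C3 is a methylene end. The step drawn here, read from left to right, is a 1,3-dipolar cycloaddition of a nitrile ylide to an alkene. The nitrile ylide `[CH:8]#[N+:2][CH2-:3]` is a chain of C8, N2 and C3, with a triple bond from C8 to N2, a formal positive charge on N2 and a formal negative charge on C3. The alkene `C[C:4](C)=[CH:9]C=O` is an unsaturated aldehyde whose double bond joins C4 to C9. The product `C[C:4]1(C)[CH2:3][N:2]=[CH:8][C@H:9]1C=O` is a single neutral molecule, a cyclic imine with a five-membered ring that contains one nitrogen atom. Two bonds are new on the product side: C8-C9 forms and C3-C4 forms. No pair of atoms loses its bond entirely. C9-C4 drops to a single bond, N2 and C8 are joined by a double bond, and both formal charges are gone. C9 is drawn as a stereocentre. The energies are electronic, in the gas phase; one set of geometries, optimised at B3LYP-D3(BJ)/def2-SVP, serves both levels; by reaction energy is meant the difference between the separate, relaxed molecules of the two sides. At B3LYP-D3(BJ)/def2-SVP this step's reaction energy is -61.9 kcal/mol; at ωB97M-V/def2-TZVP it is -70.8 kcal/mol: a shift of -8.9 kcal/mol. For this class (262 counted steps), the shift has a median of -6.6 kcal/mol, eight of ten from -7.9 kcal/mol to -5.8 kcal/mol; this step is among those counted and lies under that span. For a further step of this class, the reaction energy at ωB97M-V/def2-TZVP is estimated as the one at B3LYP-D3(BJ)/def2-SVP less 6.6 kcal/mol; 1.3 kcal/mol is the margin (how far that span reaches from its median); such a margin covers the move from one level to the other and says nothing of the error left at the second. This step by the rule: -61.9 kcal/mol less 6.6 kcal/mol comes to -68.5 kcal/mol, where ωB97M-V/def2-TZVP gives -70.8 kcal/mol; the two values lie 2.3 kcal/mol apart, outside the margin.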